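In `[BH3-:6][NH3+:1].COc1ccccc1[N:2]=[CH2:3]>>[BH2:6][NH2:1].COc1ccccc1[NH:2][CH3:3]`, which of the bonds H1-N2, H6-C3, H1-N1 and B6-H6 are made, which are broken, and what sits at the reacting atoms?

The step drawn here, read from left to right, is a transfer of two hydrogens from an amine borane to an imine.

H1-N2 and H6-C3 are new on the product side; H1-N1 and B6-H6 are gone. On the left stands the amine borane `[BH3-:6][NH3+:1]`, in which B6 is bonded to N1. Each of these two atoms carries three hydrogens, and the drawing puts a formal negative charge on B6 and a formal positive charge on N1. H6 is one of the hydrogens on B6, and H1 is one of those on N1. Beside it stands the imine `[CH2:3]=[N:2]c1ccccc1OC`, where N2 is doubly bonded to C3, a methylene end, is singly bonded to a benzene ring, and carries no hydrogen. The ring has a methoxy group on the carbon next to the one that holds N2. On the right, `[BH2:6][NH2:1]` has two hydrogens on B6 and two on N1, and it is drawn uncharged. H1 passes from N1 to N2, which in `[CH3:3][NH:2]c1ccccc1OC` holds C3, the ring and the former H1. H6 passes from B6 to C3, which is now a methyl group on N2. C3-N2 drops to a single bond.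

Both levels are run on one set of geometries, from B3LYP-D3(BJ)/def2-SVP; reaction energies are differences between the separate, relaxed molecules of the two sides; electronic energies in the gas phase are used throughout.

This step's reaction energy is -39.3 kcal/mol at M06-2X/def2-TZVP and -37.9 kcal/mol at ωB97M-V/def2-TZVP: a shift of +1.4 kcal/mol.

Within the class, over 127 counted steps, the same change of level shifts the reaction energy by +1.2 kcal/mol in the median, by +0.8 kcal/mol to +1.6 kcal/mol in eight of ten; this step is among those counted and lies inside that span.

Given a further step of the class, add 1.2 kcal/mol to the value at M06-2X/def2-TZVP, and the result estimates that step's reaction energy at ωB97M-V/def2-TZVP, usually to within 0.4 kcal/mol (how far that span reaches from its median); the margin is on the shift between the two levels alone, not on how accurate either level is.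

On this step: -39.3 kcal/mol plus 1.2 kcal/mol gives -38.1 kcal/mol; the calculation at ωB97M-V/def2-TZVP has -37.9 kcal/mol, a gap of 0.2 kcal/mol, inside the margin.

How often such an estimate holds was counted on some computed cases of the class; for further cases it may hold less often.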